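In `C=[C:1]1[N:6](C)[C:2](=O)[CH:3]1N>>N[CH:3]=[C:2]=O.C=[C:1]=[N:6]C` two bonds have to be broken, C3-C1 and N6-C2, and none has to be made between atoms that start apart. What is called its class here: steps of two public data sets, computed anew, whose bonds form, break and change in order between the same elements and in the same pattern as this one's.

The reactant `C=[C:1]1[N:6](C)[C:2](=O)[CH:3]1N` is one neutral molecule, with no formal charge on any atom as drawn, built on a four-membered lactam ring whose atoms run C1, N6, C2, C3 and back to C1. C1 carries a methylene group outside the ring through a carbon-carbon double bond, and it is bonded to N6 and C3. N6 is the ring nitrogen; it bears a methyl group and no hydrogen, and it is the amide nitrogen, bonded to the carbonyl carbon C2. C2 bears the carbonyl oxygen. C3 bears one hydrogen and an amino group. The two bonds that have to break stand opposite each other in the ring: C3-C1 joins the amino-bearing carbon to the methylene-bearing carbon, and N6-C2 is the amide bond. The two remaining ring bonds, C3-C2 and N6-C1, are drawn single in the reactant and stay in place. At the saddle point the reacting atoms C1, N6, C2 and C3 form a ring of four atoms. No hydrogen changes its place, and the one molecule becomes two. C3-C2 rises to a double bond, and N6-C1 rises to a double bond. The fragment of C3 and C2 is the ketene `N[CH:3]=[C:2]=O`, in which C2 now bears two double bonds, one to C3 and one to oxygen. The fragment of C1 and N6 is the ketenimine `C=[C:1]=[N:6]C`, in which C1 now bears two double bonds, one to its methylene carbon and one to N6.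

Geometries from B3LYP-D3(BJ)/def2-SVP; on them electronic energies in the gas phase, barriers from the minimum at the reactant end of the path. +2.6 kcal/mol: by so much this step's barrier moves from M06-2X/def2-TZVP, 73.4 kcal/mol, to ωB97M-V/def2-TZVP, 76.0 kcal/mol. Over 85 steps of the class, computed alike, that change has a median of +0.6 kcal/mol; its middle eight tenths run from -0.3 kcal/mol to +1.7 kcal/mol: this step lies over the upper end of that span. The barrier at M06-2X/def2-TZVP with the class's median added came within 1.1 kcal/mol of the barrier at ωB97M-V/def2-TZVP in eight of ten or more of these steps: allow for as much on a next step of the class. This step's own sum, 74.0 kcal/mol, misses its barrier at ωB97M-V/def2-TZVP by 2.0 kcal/mol: more than the allowance; with nothing added the two barriers lie 2.6 kcal/mol apart; this step is one of the 85 steps counted.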